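In `[CH:4]#[N+:1][CH2-:8]`, N1 stands between two carbons and no group other than hydrogen sits on this three-atom chain. C4 is a terminal carbon with one hydrogen, at the end of the chain that holds the carbon-nitrogen triple bond. C8 is a methylene end with the formal negative charge, and N1 has the formal positive charge. In `C/[CH:2]=[CH:9]/C=O`, the carbon-carbon double bond C9-C2 carries a methyl group on C2 and a formyl group on C9, and each of these two carbons has one hydrogen. The methyl and formyl groups are drawn trans across that double bond. The product is drawn as `C[C@@H:2]1[CH2:8][N:1]=[CH:4][C@H:9]1C=O`. Its ring has five atoms, C2, C8, N1, C4 and C9 in that order. Three of them come from the chain and two from the aldehyde, while the methyl carbon and the formyl carbon stay outside the ring.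

Setting the two sides of the reaction against each other gives the bond changes. Two bonds form in the same step: C4-C9 closes on the carbon that bears the formyl group, and C8-C2 closes on the carbon that bears the methyl group. The methylene end C8 is thus bonded to N1 and C2 in the product, and C4 keeps its one hydrogen and is bonded to N1 and C9. C9-C2 drops to a single bond. The triple bond of the chain appears in the product as a ring carbon-nitrogen double bond, and the formal charges on N1 and C8 are gone, so the product is drawn neutral. The formyl group keeps its carbon-oxygen double bond. C2 and C9 are each drawn as a stereocentre in the product. In the transition state of this step, the formyl group's carbon-oxygen double bond lies s-trans to the reacting double bond C9-C2. How high is the barrier to this ring closure?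

Each number in a solvent rests on single points at the gas-phase geometries, in electronic energy at B3LYP-D3(BJ)/def2-SVP, and is set against the gas phase; the barrier is counted from the complex of the two partners; up to 0.5 kcal/mol counts as about the same. The calculation gives this step a barrier of 7.5 kcal/mol in the gas phase. In acetonitrile the conductor-like model lowers the barrier by 0.6 kcal/mol and SMD lowers it by 0.4 kcal/mol: the second counts as about the same as in the gas phase. In toluene the conductor-like model lowers the barrier by 0.3 kcal/mol and SMD lowers it by 0.3 kcal/mol: both count as about the same as in the gas phase. In the conductor-like model the barrier comes out about the same in acetonitrile and in toluene: 0.3 kcal/mol apart. By charge is meant the IAO charge. The labelled atoms are C4, N1 and C8 of the chain and C2 and C9 of the aldehyde; C4-C9 and C8-C2 are the new bonds at them, and C9-C2 drops to a single bond. At the transition state the labelled atoms bear 0.12 e less charge, signs aside, than at the reactant end of the path. Take 100 steps computed alike whose labelled atoms bear over 0.10 e less charge, signs aside, at the transition state: acetonitrile in the conductor-like model lowers the barrier in 31 of them, leaves it about the same in 36 and raises it in 33; this step is among the 31 with the lower barrier; in SMD acetonitrile leaves this step's barrier about the same.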